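Question: for the fragmentation `C[N:9](C)/[C:6](O)=[C:4](/N)[C:3]#N>>C[N:9](C)[C:3]#N.N[C:4]#[C:6]O`, how high is the barrier, and what do the changing bonds look like at the saddle point?

The forecaster could see the drawn structures, the list of bonds that change, and what was asked; it could see no number of the calculation. The structures are these. The reactant `C[N:9](C)/[C:6](O)=[C:4](/N)[C:3]#N` is an alkene in which C6 bears a hydroxy group and the dimethylamino nitrogen N9, and C4 bears an amino group and the cyano carbon C3. The products are `C[N:9](C)[C:3]#N` and `N[C:4]#[C:6]O`. Between reactant and products, N9-C3 forms, C4-C3 breaks and N9-C6 breaks. The reacting atoms C3, C4, C6 and N9 make up a ring of four atoms at the transition state.

The forecaster reasoned that two strong sigma bonds to alkene carbons would be given up for one sigma bond and one pi bond. It reasoned that this pi bond would lie in an alkyne of high energy, bearing two heteroatom groups. It thought that the push-pull conjugation of the reactant would be given up as well. The forecaster argued that a four-centre arrangement should be electronically unfavourable, and that the cyano carbon would have to bend away from linearity. Some help was expected from the nitrogen lone pair and the low-lying empty pi orbital of the cyano group. From these considerations the forecaster concluded that the barrier should be very high. The forecaster inferred that a transition state with so much energy to pay should look like the products. It expected C4-C3 to be largely broken there. It expected N9-C3 to be well advanced but still longer than in the finished cyanamide. The migrating carbon C3 should then stand closer to N9 than to C4, and the forecaster judged the position to be late.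

The energies are electronic energies at B3LYP-D3/TZVP in the gas phase, each side as the set optimised it, each molecule on its own: the energies and the saddle point come from the RGD1 data set, which assigned the saddle point to this reaction with a trained classifier and reports no path followed from it at a DFT level. Ours are the bond orders (Wiberg, IAO basis) and the IAO charges, at B3LYP-D3(BJ)/def2-SVP on the set's geometries.

The geometry comes before the energies. For the new bond, the optimised saddle point has an N9-C3 distance of 1.47 Å at the transition state. On that length, the forecast of 1.60 Å for N9-C3 came out 0.13 Å too long, which counts as a hit. The bond that holds the cyano group to the alkene appears with a C4-C3 distance of 1.60 Å. The forecast of 2.10 Å for C4-C3 came out 0.50 Å too long. The third ring bond shows an N9-C6 distance of 2.40 Å.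

The bond orders describe the same picture in another measure. The calculation finds N9-C3 with a bond order of 0.89 and C4-C3 with a bond order of 0.76. Among the two breaking bonds, the bond order of N9-C6 at the transition state, 0.19, is smaller than that of C4-C3, 0.76. The carbon-carbon bond of the alkene stands as C6-C4 with a bond order of 1.64 at the transition state. Counted as shares of the change between reactant and products, N9-C3 has made 73% of its change in bond order, and C4-C3 has made 32% of its change in bond order. For the bond from nitrogen to the alkene, N9-C6 has made 83% of its change in bond order. On average the three forming and breaking bonds stand at 63% of their change in bond order. How evenly the changes are spread is expressed by a synchronicity of 0.75 at the transition state. As to where the saddle point lies between the two sides, the blind forecast that the transition state would be late holds: this is a late transition state.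

Now the energies. The step has a reaction energy that comes to 65.0 kcal/mol. The way back has a reverse barrier of 31.1 kcal/mol above the separate products. In the forward direction the computed result is a 96.1 kcal/mol barrier above the reactant. For this height, the blind forecast of 95.0 kcal/mol for the barrier came out 1.1 kcal/mol too low, which counts as a hit.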